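Bonds first, colleagues. On the board stands `COC[C:5]1=[CH:3][O:8][C:6]1(C)C>>COC[C:5]([CH:3]=[O:8])=[C:6](C)C`. Here O8-C6 has to break. No new link is drawn between atoms that stand apart in the reactant. O8-C3 rises to a double bond. C5-C6 rises to a double bond. C3-C5 drops to a single bond.

Let us read the left-hand side slowly. The reactant `COC[C:5]1=[CH:3][O:8][C:6]1(C)C` holds a four-membered ring with one oxygen and three carbons. In that ring C3 carries one hydrogen and is doubly bonded to C5, C5 carries the methoxymethyl group, and C6 carries two methyl groups and is tied to O8. On the left, O8 has two single bonds, one to C3 and one to C6; on the right, it has one double bond, to C3. On the left, C6 has four single bonds: to O8, to C5 and to its two methyl groups. On the right, it has a double bond to C5 and single bonds to the two methyl groups. The drawing of `COC[C:5]([CH:3]=[O:8])=[C:6](C)C` has no ring at all: C3 is now an aldehyde carbon, and C5 and C6 share the double bond. The methoxymethyl group is drawn alike on both sides.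

As drawn, from left to right, this step is a four-electron ring opening of a 2H-oxete.

We want to walk this path from the reactant end to the product end, and we need two conventions on the board for that. The charges are IAO charges and the bond orders are of Wiberg's kind, in the IAO basis. Unless something else is named, an energy here is an electronic energy at B3LYP-D3(BJ)/def2-SVP in the gas phase and a barrier is counted from the minimum at the reactant end of the path. The path runs in one stage.

Our eye goes to O8-C6: once 24% of the stretch of the path in which the bonds change lies behind, the electronic energy at B3LYP-D3(BJ)/def2-SVP in the gas phase has come to 16.5 kcal/mol above the minimum at the reactant end of the path; O8-C6 measures 1.79 Å (bond order 0.71).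

Where does O8-C6 stand in its own change? O8-C6 reaches half of its change at 54% of the stretch of the path in which the bonds change.

Where does the transition state lie? The transition state comes at 60% of that stretch.

How far has the bond change come there? Judged by how far the bond change has come at the transition state, 58% (under 40% early, over 60% late), the transition state is central; the per cent of the stretch says where it lies on the way, which is another measure.

How high is that saddle point? The climb comes out as a 23.6 kcal/mol barrier at B3LYP-D3(BJ)/def2-SVP in the gas phase, in electronic energy, above the minimum at the reactant end of the path, and right beside it we write a 27.6 kcal/mol barrier at ωB97M-V/def2-TZVP//B3LYP-D3(BJ)/def2-SVP in the gas phase, in electronic energy, above the minimum at the reactant end of the path.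

We go on along the path and look at O8-C6 once more: once 76% of the stretch of the path in which the bonds change lies behind, the electronic energy at B3LYP-D3(BJ)/def2-SVP in the gas phase has come to 22.1 kcal/mol above the minimum at the reactant end of the path; O8-C6 measures 2.20 Å (bond order 0.25).

At 76% of that stretch the path is not yet at its end: the energy there lies 44.4 kcal/mol above the minimum at the product end of the path. The step carries a reaction energy of -22.3 kcal/mol at B3LYP-D3(BJ)/def2-SVP in the gas phase, in electronic energy, between the minima at the two ends of the path.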